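Look at what is attached where. In `Cc1ccc([N:6]=[N+:5]=[N-:8])cc1` the azide chain runs N6, N5, N8. N6 carries the benzene ring, and that ring has a methyl group on the carbon opposite the azide. N5, in the middle of the chain, has the positive formal charge, and N8, at the free end, has the negative one. In `COC(=O)C[C:4]#[CH:2]` the triple bond runs between C2 and C4. C2 is the bare end and carries one hydrogen. C4 carries a methylene group, and that methylene leads on to the methyl ester. The benzene ring sits directly on a reacting nitrogen, while the ester group stands one carbon away from a reacting carbon.

Drawn in full, the step is `Cc1ccc([N:6]=[N+:5]=[N-:8])cc1.COC(=O)C[C:4]#[CH:2]>>COC(=O)C[c:4]1[n:8][n:5][n:6](-c2ccc(C)cc2)[cH:2]1`. Two bonds form, N6-C2 and N8-C4. The drawn product holds a five-membered ring with three nitrogens in a row. C2-C4, triple in the starting material, becomes a ring bond, and N5-N8, double as drawn in the azide, becomes a ring bond as well. The ester arm on C4 and the benzene ring on N6 end up with C2 between them in that ring. The step drawn here, read from left to right, is a 1,3-dipolar cycloaddition of an azide to an alkyne.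

What a synthetic chemist wants from the calculation is where the barrier sits on the path, how high it is, and how far the new bonds have come there. For the numbers, unless something else is named, an energy here is an electronic energy at B3LYP-D3(BJ)/def2-SVP in the gas phase and a barrier is counted from the complex of the two partners. Also, bond orders are Wiberg bond orders in the IAO basis and charges are IAO charges.

The atoms to watch are N6 with C2 and N8 with C4. The point at 1% of the stretch of the path in which the bonds change has an electronic energy at B3LYP-D3(BJ)/def2-SVP in the gas phase of 15.9 kcal/mol above the complex of the two partners, with 2.46 Å for N6-C2 (bond order 0.07), 2.55 Å for N8-C4 (0.06).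

Where does the transition state lie? The transition state lies at 30% of the stretch of the path in which the bonds change.

How high is the barrier? The calculation puts it at a 21.8 kcal/mol barrier in electronic energy above the complex of the two partners at B3LYP-D3(BJ)/def2-SVP in the gas phase. Beside it stands a 25.2 kcal/mol barrier in electronic energy above the complex of the two partners at ωB97M-V/def2-TZVP//B3LYP-D3(BJ)/def2-SVP in the gas phase.

How far have the two forming bonds come at the transition state? Early or late is judged here by the bond orders: on average the two forming bonds have come 22% of their way at the transition state (early under 40%, late over 60%), which makes it early; the place on the way, in per cent of the stretch, is a second measure. The path has a single stage.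

The pairs to read again are N6 with C2 and N8 with C4. The point at 97% of the stretch of the path in which the bonds change has an electronic energy at B3LYP-D3(BJ)/def2-SVP in the gas phase of 41.1 kcal/mol below the complex of the two partners, with 1.47 Å for N6-C2 (bond order 1.15), 1.40 Å for N8-C4 (1.24). At 97% of that stretch the path is not yet at its end: the energy there lies 24.4 kcal/mol above the minimum at the product end of the path. The path as a whole has a reaction energy of -65.5 kcal/mol in electronic energy between the minima at the two ends of the path at B3LYP-D3(BJ)/def2-SVP in the gas phase.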